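The reacting atoms sit in two plain settings. In acetic acid, `[CH3:1][C:9](=O)O`, the carboxyl carbon C9 carries its two oxygens and the methyl carbon C1. In the allene `C=[C:3]=[CH:8]C`, the central carbon C3 has a methylene end on one side and C8 on the other, and C8 bears a hydrogen and a methyl group. The step as drawn is `O=[C:9](O)[CH3:1].C=[C:3]=[CH:8]C>>C=[C:3]([CH:8](C)[C:9](=O)O)[CH3:1]`. Here C1-C9 breaks, while C1-C3 and C9-C8 form. C8-C3 drops to a single bond. The methyl carbon C1 ends on C3 and the carboxyl carbon C9 on C8. The atoms C1, C3, C8 and C9 form a ring of four atoms at the transition state.

From the structures alone the forecaster reasoned that a strong carbon-carbon single bond must break with no help from the acidic hydrogen. It expected no low-energy pathway for such a change. One would expect C8 to attack the electrophilic carbon C9; the forecaster mistakenly took this to push electron density toward C3, whereas such an attack draws density away from C3. The forecaster reasoned that C1 would then migrate with its electron pair from C9 to C3. The forecaster concluded that C9-C8 should change before C1-C3. That migration was expected to be the expensive part, and the transition state should then lie late. The forecaster argued that the two events would be separated in time, and it expected a path in two stages.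

Two conventions govern the account of the path. Barriers are counted from the complex of the two partners; unless something else is named they are given in electronic energy, in the gas phase, at B3LYP-D3(BJ)/def2-SVP. Throughout, by bond order is meant the Wiberg bond order in the IAO basis.

Where does the transition state lie? The transition state comes at 49% of the stretch of the path in which the bonds change. The bonds to watch at this point are C9-C8, C1-C9 and C1-C3: at 49% of the stretch of the path in which the bonds change the electronic energy at B3LYP-D3(BJ)/def2-SVP in the gas phase is 90.7 kcal/mol above the complex of the two partners, with C1-C3 at 2.26 Å (bond order 0.23), C9-C8 at 1.63 Å (0.73), C1-C9 at 1.80 Å (0.63). The climb comes out as a barrier in electronic energy above the complex of the two partners at ωB97M-V/def2-TZVP//B3LYP-D3(BJ)/def2-SVP in the gas phase that comes to 91.0 kcal/mol. The path's own profile has a barrier in electronic energy above the complex of the two partners at B3LYP-D3(BJ)/def2-SVP in the gas phase that comes to 90.7 kcal/mol. The blind forecast of 68.0 kcal/mol for the barrier in electronic energy above the complex of the two partners at B3LYP-D3(BJ)/def2-SVP in the gas phase was 22.7 kcal/mol too low. The position of the saddle point comes next: the blind forecast that the transition state would be late does not hold: judged by how far the bond changes have come at the transition state, 45% on average (under 40% early, over 60% late), the transition state is central; the per cent of the stretch says where it lies on the way, which is another measure.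

Do C9-C8 and C1-C3 change together or one after the other? The blind forecast that C9-C8 would change before C1-C3 along the path holds: along the path C9-C8 changes before C1-C3. C9-C8 reaches half of its change at 33% of the stretch of the path in which the bonds change, and C1-C3 reaches half of its change at 61% of that stretch. Along the path C9-C8 changes before C1-C9. The blind forecast that the path would run in two stages does not hold: the path has a single stage.

Then the bond to watch is C1-C9: at 77% of the stretch of the path in which the bonds change the electronic energy at B3LYP-D3(BJ)/def2-SVP in the gas phase is 57.5 kcal/mol above the complex of the two partners, with C1-C3 at 2.06 Å (bond order 0.76), C9-C8 at 1.53 Å (0.91), C1-C9 at 2.12 Å (0.15). The point at 77% of that stretch is not the path's end: its energy stands 88.5 kcal/mol above the minimum at the product end of the path. The calculation gives a reaction energy in electronic energy between the minima at the two ends of the path at B3LYP-D3(BJ)/def2-SVP in the gas phase that comes to -31.0 kcal/mol.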